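Start with what you can read off the drawing. The first partner is `Clc1ccc(/[CH:8]=[S+:3]/[O-:7])cc1`. C8 carries one hydrogen and a chlorophenyl ring, a double bond joins C8 to S3, and S3 carries O7. The formal charges sit on this last pair: positive on S3, negative on O7. The second partner is `C[C:9]#[C:4]Br`. A triple bond joins C9 to C4, C9 carries a methyl group, and C4 carries bromine.

What can these two do? C8, S3 and O7 make a chain of three atoms, and its two ends can bridge the two carbons of the alkyne. That bridge can be laid in two ways, and each closes a ring of five atoms holding sulfur and oxygen. On the bromo-bearing carbon at carbon path, C8 meets the carbon that bears bromine: `Clc1ccc(/[CH:8]=[S+:3]/[O-:7])cc1.C[C:9]#[C:4]Br>>C[C:9]1=[C:4](Br)[C@@H:8](c2ccc(Cl)cc2)[S:3][O:7]1`. The new bonds are C8-C4 and O7-C9. On the bromo-bearing carbon at oxygen path, the alkyne lies the other way round: `Clc1ccc(/[CH:8]=[S+:3]/[O-:7])cc1.C[C:9]#[C:4]Br>>C[C:9]1=[C:4](Br)[O:7][S:3][C@@H:8]1c1ccc(Cl)cc1`. Here the new bonds are C8-C9 and O7-C4, and bromine sits on the ring carbon bonded to O7. In either path C8-S3 drops to a single bond and C4-C9 drops to a double bond.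

Which pairing should have the lower barrier, judging from the structures alone? The forecaster reasoned that C8 would be the nucleophilic end of the chain. It reasoned that C4 would be the better acceptor on the alkyne because bromine would withdraw density and the methyl group would push density toward C9. The forecaster argued that the rival pairing would send C8 to the poorer acceptor C9. The forecaster thought that O7 arriving at C4 would bring oxygen and bromine lone pairs into repulsion and raise that saddle. The forecaster expected that the bromo-bearing carbon at carbon path would have the lower barrier. It also guessed a size for the gap.

Now the energies. What follows is electronic energy at ωB97M-V/def2-TZVP on geometries from B3LYP-D3(BJ)/def2-SVP in the gas phase wherever nothing else is named, with each barrier counted from the separated molecules. The blind forecast that the bromo-bearing carbon at carbon path would have the lower barrier holds: the barrier in electronic energy above the separated molecules at ωB97M-V/def2-TZVP//B3LYP-D3(BJ)/def2-SVP in the gas phase on the bromo-bearing carbon at oxygen path, 20.9 kcal/mol, is higher than that on the bromo-bearing carbon at carbon path, 17.8 kcal/mol. On the size of the gap, the blind forecast of 2.5 kcal/mol for the gap by which the bromo-bearing carbon at carbon path would lie below the other, both barriers taken in electronic energy above the separated molecules at ωB97M-V/def2-TZVP//B3LYP-D3(BJ)/def2-SVP in the gas phase, came out 0.6 kcal/mol too small, which counts as a hit.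

What do the two transition states look like? In each, the reacting atoms form a ring of five atoms. On one side you find 2.27 Å for C8-C4 and 2.19 Å for O7-C9 at the transition state of the bromo-bearing carbon at carbon path. On the other you find 2.31 Å for C8-C9 and 2.13 Å for O7-C4 at the transition state of the bromo-bearing carbon at oxygen path.

Set the two barriers side by side: the barrier in electronic energy above the separated molecules at ωB97M-V/def2-TZVP//B3LYP-D3(BJ)/def2-SVP in the gas phase of the bromo-bearing carbon at carbon path lies 3.1 kcal/mol below that of the bromo-bearing carbon at oxygen path. The bromo-bearing carbon at carbon path is favoured over the bromo-bearing carbon at oxygen path, of the paths computed.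

Now to the bonding at the two saddle points: bond orders are Wiberg bond orders in the IAO basis, at B3LYP-D3(BJ)/def2-SVP. How far have the forming bonds come? The mean share of their change in bond order that the two forming bonds have made at the transition state of the bromo-bearing carbon at oxygen path, 28%, and that at the transition state of the bromo-bearing carbon at carbon path, 27%, are about the same. The transition state is early in both paths.

And within each path? C8-C9 and O7-C4 are about equally far along at the transition state of the bromo-bearing carbon at oxygen path, and that structure has a synchronicity of 0.95 at the transition state of the bromo-bearing carbon at oxygen path. The other path comes to a synchronicity of 0.90 at the transition state of the bromo-bearing carbon at carbon path.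

What about the products? The reaction energy in electronic energy between the separate, relaxed molecules of the two sides at ωB97M-V/def2-TZVP//B3LYP-D3(BJ)/def2-SVP in the gas phase on the bromo-bearing carbon at oxygen path, -55.2 kcal/mol, is higher than that on the bromo-bearing carbon at carbon path, -58.3 kcal/mol. The last comparison takes the barriers once more: the barrier in electronic energy above the separated molecules at B3LYP-D3(BJ)/def2-SVP in the gas phase on the bromo-bearing carbon at carbon path, 8.3 kcal/mol, is lower than that on the bromo-bearing carbon at oxygen path, 11.6 kcal/mol.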